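What did the forecaster have? It had the drawn structures, the bonds that change, the level and the medium. What did it lack? It lacked every number of the calculation. So I begin from the drawing alone, and I commit to each step as I go.

The step as drawn is `C/[CH:5]=[CH:4]/[CH:7]=[CH:8]/Cl.FC[CH:2]=[O:6]>>C[C@@H:5]1[CH:4]=[CH:7][C@H:8](Cl)[O:6][C@H:2]1CF`.

As drawn, from left to right, this step is a hetero-Diels-Alder reaction of a diene with a heterodienophile.

Partner A is `C/[CH:5]=[CH:4]/[CH:7]=[CH:8]/Cl`, which bears C4, C5, C7 and C8, and partner B is `[O:6]=[CH:2]CF`, which bears C2 and O6.

I read partner A along its chain. The methyl group is attached to C5. C5 is double-bonded to C4. C4 is joined to C7, and C7 is double-bonded to C8. C8 carries the chlorine. Partner B is shorter. C2 is double-bonded to O6 and carries the fluoromethyl group.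

Now the bonds. Two bonds form: C5-C2 and C8-O6. That closes a six-membered ring through C5, C4, C7, C8, O6 and C2. C4-C7 rises to a double bond. C5-C4 drops to a single bond. C7-C8 drops to a single bond. C2-O6 drops to a single bond too.

Now I follow the forecaster's thinking. The forecaster reasoned that the fluoromethyl group would pull electron density from the polarized carbonyl and leave C2 as its electrophilic end. It reasoned that the chlorine on C8 would push its lone pairs into the diene and make C5 the more electron-rich terminus. The forecaster concluded that C5-C2 would be the leading interaction and that C8-O6 would trail it. It expected the bond from oxygen to the carbon bearing chlorine to form reluctantly. The forecaster guessed a carbon-oxygen distance longer than the carbon-carbon distance at the transition state. It argued that the electron-poor carbonyl should help the barrier, and it thought that the lost carbon-oxygen pi bonding would work against it. The forecaster expected intermediate bond formation overall, and it concluded that the transition state would be central.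

I turn to the calculation now. I take the carbon-carbon contact at the saddle point.

The optimised structure has C5-C2 measuring 2.07 Å at the transition state. The forecast of 2.10 Å for C5-C2 came out 0.03 Å too long, which counts as a hit.

The carbon-oxygen contact comes next, with C8-O6 measuring 2.01 Å. The forecast of 2.40 Å for C8-O6 came out 0.39 Å too long.

I want the end point for scale. The two new bonds arrive at C5-C2 measuring 1.53 Å at the product end of the path and C8-O6 measuring 1.37 Å.

How far have the bonds come at the saddle point? The charges are IAO charges and the bond orders are of Wiberg's kind, in the IAO basis, at B3LYP-D3(BJ)/def2-SVP. The new bonds carry a C5-C2 bond order of 0.46 at the transition state and a C8-O6 bond order of 0.35. C5-C2 stands at 47% of its change in bond order, and C8-O6 stands at 33% of its change in bond order. The two forming bonds have made 40% of their change in bond order on average. I also note a synchronicity of 0.83 at the transition state. The blind forecast that the transition state would be central holds: the saddle point is central.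

What about charge? Partner A has given up 0.23 e of charge at the transition state, and partner B has taken up 0.23 e of charge at the transition state. On the oxygen I read -0.37 e on O6 at the reactant end of the path and -0.45 e on O6 at the transition state.

That leaves the energies. Here the level is ωB97X-D/def2-SVP//B3LYP-D3(BJ)/def2-SVP in the gas phase, energies are told in electronic energy with zero-point energy and a barrier is measured from the separated molecules, save where something else is named. This step's numbers are for its exo transition state, which lies above the endo one. I start with the whole step, which comes to a -31.8 kcal/mol reaction energy between the separate, relaxed molecules of the two sides, in electronic energy with zero-point energy at ωB97X-D/def2-SVP//B3LYP-D3(BJ)/def2-SVP in the gas phase. Then I split the cost of reaching the saddle point into its parts. The 26.8 kcal/mol of electronic energy to distort partner A, the 16.0 kcal/mol of electronic energy to distort partner B and the electronic interaction energy of -23.5 kcal/mol between them add up to the barrier of 19.3 kcal/mol in electronic energy above the separated molecules at B3LYP-D3(BJ)/def2-SVP in the gas phase.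

One energy remains. The saddle point stands at a 26.0 kcal/mol barrier above the separated molecules, in electronic energy with zero-point energy at ωB97X-D/def2-SVP//B3LYP-D3(BJ)/def2-SVP in the gas phase. The blind forecast of 23.0 kcal/mol for the barrier in electronic energy with zero-point energy above the separated molecules at ωB97X-D/def2-SVP//B3LYP-D3(BJ)/def2-SVP in the gas phase came out 3.0 kcal/mol too low.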